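Reaction for today: `C1CC1[N+:9](=[CH2:7])[O-:5].CC[C:4]#[CH:2]>>CC[C:4]1=[CH:2][O:5][N:9](C2CC2)[CH2:7]1`.

At first sight the forecaster thought of the ethyl group on C4 and of what it would cost to bring C7 up to that carbon.

The step drawn here, read from left to right, is a 1,3-dipolar cycloaddition of a nitrone to an alkyne. Partner A is `[CH2:7]=[N+:9]([O-:5])C1CC1`, which bears O5, C7 and N9, and partner B is `[CH:2]#[C:4]CC`, which bears C2 and C4.

Reading the drawing carefully: N9 carries the cyclopropyl ring, the methylene carbon C7 and the oxygen O5, with the formal positive charge on N9 and the formal negative charge on O5. C4 carries the ethyl group, and C2 is the terminal alkyne carbon with its hydrogen. Two bonds form, C7-C4 and O5-C2, and they close a five-membered ring made of C7, N9, O5, C2 and C4. In the drawn product C7-N9 is a single bond and C4-C2 is a double bond. The cyclopropyl ring and the ethyl group stay as they are.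

The forecaster reasoned that the ethyl group should make the carbon-carbon bond trail the carbon-oxygen bond, or at best match it. To the forecaster, the small oxygen end and the open terminal carbon C2 should make O5-C2 the more advanced bond. The forecaster argued that the linear alkyne carbons would keep the saddle point loose. It expected C7-C4 to be the longer of the two forming bonds at that point. For the height of the barrier, the forecaster thought that an alkyne with no activating group would put up resistance. The forecaster judged that the cyclopropyl group on nitrogen would do little to help. The forecaster reasoned that the binding within the complex of the two partners would also have to be overcome. On the look of the saddle point, the forecaster concluded that the transition state would be central. It reasoned that the forming bonds would lie in an ordinary range and would stop short of being extremely long.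

Now to the calculation. Following the partners toward the ring, the path has a single stage. The optimised saddle point has C7-C4 at 2.14 Å at the transition state. The forecast of 2.25 Å for C7-C4 was 0.11 Å too long, which counts as a hit. Across the forming ring sits O5-C2 at 2.13 Å. The forecast of 2.15 Å for O5-C2 was 0.02 Å too long, which counts as a hit. The finished ring has C7-C4 at 1.51 Å at the product end of the path and O5-C2 at 1.36 Å.

How far along is all this? By bond order is meant the Wiberg bond order in the IAO basis, by charge the IAO charge, at B3LYP-D3(BJ)/def2-SVP. For the new bonds the saddle point shows C7-C4 with a bond order of 0.37 at the transition state and O5-C2 with a bond order of 0.32. The bonds already present in the partners come in as C7-N9 with a bond order of 1.37, C4-C2 with a bond order of 2.47 and N9-O5 with a bond order of 1.23. C7-C4 stands at 37% of its change in bond order, and O5-C2 stands at 29% of its change in bond order. By this measure C7-C4 is the more advanced bond, so the forecast that it would trail O5-C2, or at best match it, does not hold. On average the two forming bonds stand at 33% of their change in bond order, with a synchronicity of 0.88 at the transition state. The blind forecast that the transition state would be central does not hold: this is an early transition state.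

Next, the charges on the reacting atoms, each atom at both points. The methylene carbon has -0.25 e on C7 at the reactant end of the path and then -0.19 e on C7 at the transition state. The oxygen has -0.52 e on O5 at the reactant end of the path and then -0.43 e on O5 at the transition state. On the alkyne side come -0.05 e on C4 at the reactant end of the path and then -0.07 e on C4 at the transition state, and for the terminal carbon -0.25 e on C2 at the reactant end of the path and then -0.18 e on C2 at the transition state. Between the two molecules the saddle point has a net charge of 0.02 e on partner A at the transition state and a net charge of -0.02 e on partner B at the transition state.

Now the energies. Energies are given in electronic energy at ωB97M-V/def2-TZVP//B3LYP-D3(BJ)/def2-SVP in the gas phase and a barrier is counted from the complex of the two partners, unless something else is named. The frontier orbitals of partner A are the HOMO of partner A at -6.1 eV at B3LYP-D3(BJ)/def2-SVP and the LUMO of partner A at -0.7 eV at B3LYP-D3(BJ)/def2-SVP. Those of partner B are the HOMO of partner B at -7.3 eV at B3LYP-D3(BJ)/def2-SVP and the LUMO of partner B at 1.0 eV at B3LYP-D3(BJ)/def2-SVP. The gap from the HOMO of partner B to the LUMO of partner A at B3LYP-D3(BJ)/def2-SVP, 6.5 eV, is smaller than the gap from the HOMO of partner A to the LUMO of partner B at B3LYP-D3(BJ)/def2-SVP, 7.2 eV.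

Over the whole step the calculation arrives at a reaction energy of -41.1 kcal/mol at ωB97M-V/def2-TZVP//B3LYP-D3(BJ)/def2-SVP in the gas phase, in electronic energy, between the minima at the two ends of the path.

Two solvents get a note here. The barrier, counted from the separated molecules, rises by 1.4 kcal/mol on the way from the gas phase into the SMD (solvation model based on density) continuum model of toluene, at B3LYP-D3(BJ)/def2-SVP, in electronic energy. The barrier, counted from the separated molecules, rises by 2.1 kcal/mol on the way from the gas phase into the SMD (solvation model based on density) continuum model of acetonitrile, at B3LYP-D3(BJ)/def2-SVP, in electronic energy.

Last comes the height of the barrier itself. Keeping the structures of the saddle point and of the minima on both sides as B3LYP-D3(BJ)/def2-SVP gave them, the barrier in electronic energy above the complex of the two partners in the gas phase is 17.6 kcal/mol at B3LYP-D3(BJ)/def2-SVP, 20.6 kcal/mol at B3LYP/6-31G(d), 21.6 kcal/mol at M06-2X/def2-TZVP, 17.7 kcal/mol at PBE0-D3(BJ)/def2-TZVP and 20.6 kcal/mol at ωB97M-V/def2-TZVP. The blind forecast of 19.5 kcal/mol for the barrier in electronic energy above the complex of the two partners at ωB97M-V/def2-TZVP//B3LYP-D3(BJ)/def2-SVP in the gas phase was 1.1 kcal/mol too low, which counts as a hit.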